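`CC(=O)N[CH2:7][CH2:6][Se@@:5](C)=[O:1]`

Let us start with what sits where on the board. Se5 carries a methyl group, the oxygen O1 and the carbon C6. C6 is joined to C7, and C7 carries the acetamido nitrogen and the hydrogen H7. Here is the step as drawn: `CC(=O)N[CH2:7][CH2:6][Se@@:5](C)=[O:1]>>CC(=O)N[CH:7]=[CH2:6].C[Se:5][OH:1]`. The step drawn here, read from left to right, is a selenoxide syn elimination. Reading across, the H7-O1 bond forms, the H7-C7 bond breaks, the C6-Se5 bond breaks, Se5-O1 drops to a single bond and C7-C6 rises to a double bond. Selenium leaves with its methyl group, O1 and H7 as a second molecule.

What should the climb cost? The forecaster reasoned that the selenoxide oxygen would be an excellent internal base and that the carbon-selenium bond would be weak. It thought the nitrogen on C7 would withdraw electron density and make H7 easier to transfer. The forecaster expected a barrier below that of a plain alkyl selenoxide. The forecaster argued that the step would trade a weak carbon-selenium bond and a carbon-hydrogen bond for a carbon-carbon pi bond, an oxygen-hydrogen bond and a conjugated enamide. It expected the reaction to be downhill in electronic energy.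

To put numbers on this we need a convention: unless something else is named, an energy here is an electronic energy at ωB97M-V/def2-TZVP on geometries from B3LYP-D3(BJ)/def2-SVP in the gas phase, and a barrier is counted from the reactant at its lowest located minimum. The saddle point stands at a barrier of 30.0 kcal/mol in electronic energy above the reactant at its lowest located minimum at ωB97M-V/def2-TZVP//B3LYP-D3(BJ)/def2-SVP in the gas phase. As for that climb, the blind forecast of 17.0 kcal/mol for the barrier in electronic energy above the reactant at its lowest located minimum at ωB97M-V/def2-TZVP//B3LYP-D3(BJ)/def2-SVP in the gas phase lies 13.0 kcal/mol under the calculated value.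

Now we walk from the bare electronic energy through the other kinds of energy. With zero-point energy included, we arrive at a barrier of 26.3 kcal/mol in electronic energy with zero-point energy above the reactant at its lowest located minimum at ωB97M-V/def2-TZVP//B3LYP-D3(BJ)/def2-SVP in the gas phase. For enthalpy we write a barrier of 26.2 kcal/mol in enthalpy above the reactant at its lowest located minimum at ωB97M-V/def2-TZVP//B3LYP-D3(BJ)/def2-SVP in the gas phase.

The free energy of activation is the difference in free energy between the saddle point and the reactant, the quantity that enters the rate of the step. Our harmonic treatment stands at a barrier of 25.9 kcal/mol in free energy (harmonic, 1 atm) above the reactant at its lowest located minimum at ωB97M-V/def2-TZVP//B3LYP-D3(BJ)/def2-SVP in the gas phase. Going from electronic energy to free energy (harmonic, 1 atm) at B3LYP-D3(BJ)/def2-SVP in the gas phase lowers the barrier, counted from the reactant at its lowest located minimum, by 4.1 kcal/mol. Going to the other standard state, we read a barrier of 25.9 kcal/mol in free energy (harmonic, 1 M) above the reactant at its lowest located minimum at ωB97M-V/def2-TZVP//B3LYP-D3(BJ)/def2-SVP in the gas phase. The low modes after Grimme bring us to a barrier of 26.2 kcal/mol in free energy (low modes after Grimme, 1 atm) above the reactant at its lowest located minimum at ωB97M-V/def2-TZVP//B3LYP-D3(BJ)/def2-SVP in the gas phase. With those low modes at the other standard state, we have a barrier of 26.2 kcal/mol in free energy (low modes after Grimme, 1 M) above the reactant at its lowest located minimum at ωB97M-V/def2-TZVP//B3LYP-D3(BJ)/def2-SVP in the gas phase.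

So far we have counted from the reactant at its lowest located minimum. The minimum at the reactant end of the path is a starting point of its own. Counting from there, we write a barrier of 27.7 kcal/mol in electronic energy above the minimum at the reactant end of the path at ωB97M-V/def2-TZVP//B3LYP-D3(BJ)/def2-SVP in the gas phase.

Where does the step lead? We find a reaction energy in electronic energy between the minima at the two ends of the path at B3LYP-D3(BJ)/def2-SVP in the gas phase that comes to -10.5 kcal/mol. We also find a reaction energy in electronic energy between the minima at the two ends of the path at ωB97M-V/def2-TZVP//B3LYP-D3(BJ)/def2-SVP in the gas phase that comes to -6.9 kcal/mol. Last we have a reaction energy in electronic energy between the separate, relaxed molecules of the two sides at ωB97M-V/def2-TZVP//B3LYP-D3(BJ)/def2-SVP in the gas phase that comes to 0.6 kcal/mol. The blind forecast of -6.0 kcal/mol for the reaction energy in electronic energy between the separate, relaxed molecules of the two sides at ωB97M-V/def2-TZVP//B3LYP-D3(BJ)/def2-SVP in the gas phase lies 6.6 kcal/mol under the calculated value.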